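Student: In the reaction of `[CH-:3]=[N+:7]=[CH:6]N` with `C[CH2:8]O`, how does one hydrogen end up on the far carbon while a new carbon-carbon bond appears, and where on the way does the energy peak?

Tutor: Start with the ring of atoms in which the bonds change. It has five members: C3, N7, C6, C8 and H8. Three of them, C3, N7 and C6, are the chain of the first molecule, written with labels as `N[CH:6]=[N+:7]=[CH-:3]`. C3 carries the formal negative charge, N7 the formal positive charge, and C6 bears the amino group. The other two ring atoms, C8 and H8, belong to the alcohol, `C[CH2:8]O`. C8 is the carbon that holds the hydroxyl group and the methyl group, and H8 is a hydrogen on it.

Now read the product, `C[CH:8](O)[CH:6](N)[N:7]=[CH2:3]`, against these. C3-H8 forms. C6-C8 forms. C8-H8 breaks. C6-N7 is drawn double in the reactant and single in the product, so it drops to a single bond. The alcohol gives its hydrogen to one end of the chain and its carbon to the other end.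

That leaves several questions open. Where do the atoms stand near the reactant end of the path, and what is the energy there? Where does the transition state lie, and how high is it? How do the two new bonds compare at the top? What remains to be done near the product end?

Two conventions are needed. For the bonds, charges are IAO charges and bond orders are Wiberg bond orders in the IAO basis. For the energies, what follows is electronic energy at B3LYP-D3(BJ)/def2-SVP in the gas phase wherever nothing else is named, with each barrier counted from the complex of the two partners.

Look at the reactant end, and there at the distance from H8 to each of its two carbon neighbours and at the gap between C6 and C8: at 2% of the stretch of the path in which the bonds change the electronic energy at B3LYP-D3(BJ)/def2-SVP in the gas phase is 14.8 kcal/mol above the complex of the two partners, with C3-H8 at 1.87 Å (bond order 0.07), C6-C8 at 2.78 Å (0.02), C8-H8 at 1.09 Å (0.86).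

Next comes the top of the path. As for its place, the transition state comes at 29% of the stretch of the path in which the bonds change. The calculation gives a barrier of 35.4 kcal/mol in electronic energy above the complex of the two partners at B3LYP-D3(BJ)/def2-SVP in the gas phase. On the same geometries it gives a barrier of 37.5 kcal/mol in electronic energy above the complex of the two partners at ωB97M-V/def2-TZVP//B3LYP-D3(BJ)/def2-SVP in the gas phase.

How do the bond changes compare at that point? For the hydrogen, at the transition state, C3-H8 and C8-H8 are about equally far along. For the carbon-carbon contact, C3-H8 is further along than C6-C8 at the transition state. As for the course as a whole, along the path the bonds change in one stage.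

Now go on toward the product end and look again at the same three distances, above all at the one between the two carbons that are to be joined: at 76% of the stretch of the path in which the bonds change the electronic energy at B3LYP-D3(BJ)/def2-SVP in the gas phase is 11.7 kcal/mol above the complex of the two partners, with C3-H8 at 1.10 Å (bond order 0.92), C6-C8 at 2.17 Å (0.67), C8-H8 at 2.22 Å (0.02).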